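The bonds to be made in `O=[N+]([O-])/[CH:2]=[CH:9]/[CH:7]=[CH2:3].O=[N+]([O-])[C:6]#[C:5]C(F)(F)F>>O=[N+]([O-])[C@@H:2]1[CH:9]=[CH:7][CH2:3][C:5](C(F)(F)F)=[C:6]1[N+](=O)[O-]` are C3-C5 and C2-C6. C3 is the methylene end of the chain and C2 is the carbon that bears a nitro group. C5 bears the trifluoromethyl group and C6 bears the second nitro group. No atom leaves either molecule, and the remaining changes lie in bonds already there. C7-C9 rises to a double bond. C3-C7 drops to a single bond, and C9-C2 drops to a single bond. C5-C6 goes from triple to double as drawn. The product holds a six-membered ring of C2, C9, C7, C3, C5 and C6.

The step drawn here, read from left to right, is a Diels-Alder reaction with an alkyne as the dienophile.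

The saddle point of this step and the minima on both sides were optimised at B3LYP-D3(BJ)/def2-SVP. At that saddle point the reacting atoms form a ring of six atoms. Every other level named here is a single point on those geometries. Two questions stand open. How high is the barrier at the geometry's own level, and what does the reaction energy come to? And what do the other levels give for the same saddle point?

Energies are given in electronic energy at B3LYP-D3(BJ)/def2-SVP in the gas phase and a barrier is counted from the separated molecules, unless something else is named. The calculation finds an 8.3 kcal/mol barrier in electronic energy above the separated molecules at B3LYP-D3(BJ)/def2-SVP in the gas phase. The whole step carries a -82.0 kcal/mol reaction energy in electronic energy between the separate, relaxed molecules of the two sides at B3LYP-D3(BJ)/def2-SVP in the gas phase.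

What comes out when the functional stays and the basis set changes, at B3LYP-D3(BJ)/def2-TZVP? The saddle point now has an 11.8 kcal/mol barrier in electronic energy above the separated molecules at B3LYP-D3(BJ)/def2-TZVP//B3LYP-D3(BJ)/def2-SVP in the gas phase. The whole step comes with a -71.6 kcal/mol reaction energy in electronic energy between the separate, relaxed molecules of the two sides at B3LYP-D3(BJ)/def2-TZVP//B3LYP-D3(BJ)/def2-SVP in the gas phase. Going from B3LYP-D3(BJ)/def2-SVP to B3LYP-D3(BJ)/def2-TZVP//B3LYP-D3(BJ)/def2-SVP, in electronic energy in the gas phase, raises the barrier, counted from the separated molecules, by 3.5 kcal/mol.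

And at B3LYP/6-31G(d), on the same structures? Here the step has a 17.7 kcal/mol barrier in electronic energy above the separated molecules at B3LYP/6-31G(d)//B3LYP-D3(BJ)/def2-SVP in the gas phase. Reactants and product are separated by a -70.2 kcal/mol reaction energy in electronic energy between the separate, relaxed molecules of the two sides at B3LYP/6-31G(d)//B3LYP-D3(BJ)/def2-SVP in the gas phase. Going from B3LYP-D3(BJ)/def2-SVP to B3LYP/6-31G(d)//B3LYP-D3(BJ)/def2-SVP, in electronic energy in the gas phase, raises the barrier, counted from the separated molecules, by 9.4 kcal/mol.

Another functional enters with M06-2X/6-31G(d): what does it give? The saddle point stands at a 10.4 kcal/mol barrier in electronic energy above the separated molecules at M06-2X/6-31G(d)//B3LYP-D3(BJ)/def2-SVP in the gas phase. For the whole step there is a -86.5 kcal/mol reaction energy in electronic energy between the separate, relaxed molecules of the two sides at M06-2X/6-31G(d)//B3LYP-D3(BJ)/def2-SVP in the gas phase. Going from B3LYP-D3(BJ)/def2-SVP to M06-2X/6-31G(d)//B3LYP-D3(BJ)/def2-SVP, in electronic energy in the gas phase, raises the barrier, counted from the separated molecules, by 2.1 kcal/mol.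

Which numbers belong to M06-2X/def2-TZVP, the last level in the set? The step has a 13.6 kcal/mol barrier in electronic energy above the separated molecules at M06-2X/def2-TZVP//B3LYP-D3(BJ)/def2-SVP in the gas phase. Reactants and product are separated by a -79.0 kcal/mol reaction energy in electronic energy between the separate, relaxed molecules of the two sides at M06-2X/def2-TZVP//B3LYP-D3(BJ)/def2-SVP in the gas phase. Going from B3LYP-D3(BJ)/def2-SVP to M06-2X/def2-TZVP//B3LYP-D3(BJ)/def2-SVP, in electronic energy in the gas phase, raises the barrier, counted from the separated molecules, by 5.3 kcal/mol.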